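Start with what the drawing shows: `Cl[C:3]1=[CH:7]C[CH:2]=[CH:5]1.C/[N:1]=[CH:8]/c1cccc(C#N)c1>>C[N:1]1[C@H:2]2C[C@H:7]([C:3](Cl)=[CH:5]2)[C@@H:8]1c1cccc(C#N)c1`. Chlorine sits on C3, next to C7, which is one end of the diene. A methylene group links C7 to C2, the other end, and the ring holds five carbons. On the other molecule a methyl group sits on N1, and an aryl ring with a cyano group sits on C8.

Which bonds must change? Two bonds form, C7-C8 and C2-N1. C8-N1 drops to a single bond, C7-C3 and C5-C2 drop to single bonds, and C3-C5 rises to a double bond. At the transition state the reacting atoms form a ring of six atoms, and the approach is endo. The step drawn here, read from left to right, is a hetero-Diels-Alder reaction of a diene with a heterodienophile.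

What would one expect from the structures alone? The forecaster reasoned that the ring kept the diene locked and that no conformational penalty would be paid. It thought the chlorine would make the diene a somewhat poorer donor. It judged that the cyano group would help the imine somewhat, and that an imine with no catalyst would stay a sluggish partner. The forecaster argued that trading two pi bonds for two sigma bonds would release energy, and that the new bicyclic frame and the lost conjugation of imine and aryl ring would temper the gain.

Any figure needs a convention. First the convention: here the level is ωB97M-V/def2-TZVP//B3LYP-D3(BJ)/def2-SVP in the gas phase, energies are told in electronic energy and a barrier is measured from the separated molecules, save where something else is named. How high is the saddle point, then? The calculation finds a barrier that comes to 24.0 kcal/mol in electronic energy above the separated molecules at ωB97M-V/def2-TZVP//B3LYP-D3(BJ)/def2-SVP in the gas phase. The blind forecast of 27.0 kcal/mol for the barrier in electronic energy above the separated molecules at ωB97M-V/def2-TZVP//B3LYP-D3(BJ)/def2-SVP in the gas phase turned out 3.0 kcal/mol too high.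

Is the bare electronic figure enough? Zero-point motion is the first thing to ask about, and its count shows a barrier that comes to 25.8 kcal/mol in electronic energy with zero-point energy above the separated molecules at ωB97M-V/def2-TZVP//B3LYP-D3(BJ)/def2-SVP in the gas phase. What is the enthalpy of activation? It is the heat content of the saddle point minus that of the starting molecules, with zero-point and thermal motion counted in. This quantity stands at a barrier that comes to 25.0 kcal/mol in enthalpy above the separated molecules at ωB97M-V/def2-TZVP//B3LYP-D3(BJ)/def2-SVP in the gas phase.

And free energy? The harmonic treatment yields a barrier that comes to 39.8 kcal/mol in free energy (harmonic, 1 atm) above the separated molecules at ωB97M-V/def2-TZVP//B3LYP-D3(BJ)/def2-SVP in the gas phase. Low modes are a choice of their own, and the treatment after Grimme brings a barrier that comes to 40.6 kcal/mol in free energy (low modes after Grimme, 1 atm) above the separated molecules at ωB97M-V/def2-TZVP//B3LYP-D3(BJ)/def2-SVP in the gas phase. The standard state is a further choice. Under the new standard state, the low-mode count arrives at a barrier that comes to 38.7 kcal/mol in free energy (low modes after Grimme, 1 M) above the separated molecules at ωB97M-V/def2-TZVP//B3LYP-D3(BJ)/def2-SVP in the gas phase. The harmonic count comes to a barrier that comes to 37.9 kcal/mol in free energy (harmonic, 1 M) above the separated molecules at ωB97M-V/def2-TZVP//B3LYP-D3(BJ)/def2-SVP in the gas phase.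

From where is all this counted? The two partners also form a complex, the minimum at the reactant end of the path. Taken from there, the electronic count shows a barrier that comes to 30.0 kcal/mol in electronic energy above the complex of the two partners at ωB97M-V/def2-TZVP//B3LYP-D3(BJ)/def2-SVP in the gas phase. The free-energy count from that complex shows a barrier that comes to 33.0 kcal/mol in free energy (low modes after Grimme, 1 M) above the complex of the two partners at ωB97M-V/def2-TZVP//B3LYP-D3(BJ)/def2-SVP in the gas phase. Counted from the complex of the two partners the barrier in electronic energy at B3LYP-D3(BJ)/def2-SVP in the gas phase is 8.4 kcal/mol higher than counted from the separated molecules. One caution: in a basis of this size each partner borrows the other's basis functions once the two are close, which lowers the complex and the transition state by a few kcal/mol against the separated molecules (basis-set superposition).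

Where does the step lead? The step has a reaction energy that comes to -16.7 kcal/mol in electronic energy between the separate, relaxed molecules of the two sides at ωB97M-V/def2-TZVP//B3LYP-D3(BJ)/def2-SVP in the gas phase. The blind forecast of -18.0 kcal/mol for the reaction energy in electronic energy between the separate, relaxed molecules of the two sides at ωB97M-V/def2-TZVP//B3LYP-D3(BJ)/def2-SVP in the gas phase turned out 1.3 kcal/mol too low, which counts as a hit. The path has a reaction energy that comes to -10.6 kcal/mol in electronic energy between the minima at the two ends of the path at ωB97M-V/def2-TZVP//B3LYP-D3(BJ)/def2-SVP in the gas phase. The same path also has a reaction energy that comes to -6.3 kcal/mol in electronic energy between the minima at the two ends of the path at B3LYP-D3(BJ)/def2-SVP in the gas phase.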